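Start with the bonds on the move here: `C[C@@H]1Cc2ncc(C#Cc3ccccc3)cc2[C:6](=[O:2])C1.[RuH:3]<-1<-2<-3<-4<-56(<-[c]7([cH]5[cH]4[c]1([cH]2[cH]73)C)C(C)C)<-[NH:5](C)CC[O]6>>C[C@@H]1Cc2ncc(C#Cc3ccccc3)cc2[C@H:6]([OH:2])C1.[Ru:3]<-1<-2<-3<-4<-56([N:5](C)CC[O]6)<-[c]6(C(C)C)[cH]1[cH]5[c]4(C)[cH]3[cH]26`. As the drawing has it, C6-H3 and O2-H5 form while Ru3-H3 and N5-H5 break. What happens here is the reduction of a carbonyl group by a ruthenium hydride and the amine bound beside it. What sits on the metal? At the start Ru3 holds cymene and an amino alkoxide. H3 sits directly on Ru3, and N5 carries H5 and a methyl group. OrbMol v2 (a neural network potential) gave both energies and geometries. The ketone C6-O2 belongs to a ring fused to a pyridine ring, and that pyridine ring carries a phenylethynyl group. The two molecules lie together as one complex at the start and at the end. In the arrangement computed, the aromatic ring on C6 faces the ring ligand of Ru3.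

The forecaster had the structures, the type of step, the method and a remark on the start, and no number. The forecaster reasoned that hydridic H3 and acidic H5 would travel to the carbonyl in one concerted but uneven step through a six-membered ring. It judged the start to be a pre-organised encounter pair, with H5 already hydrogen-bonded to O2, and it expected a small barrier from that minimum. It reasoned that the electron-poor pyridine ring and its alkynyl group activate the ketone, and that contact between the aromatic ring and cymene would steady the saddle point, while conjugation and hindrance at C6 and the bending of the carbonyl out of plane would work against it. It expected H3 to lead and H5 to lag, and, taking the step as mildly exothermic, it placed the saddle point early to central, with C6-H3 still long and Ru3-H3 stretched only a little. For the energy change, it judged that the lost conjugation of the carbonyl would nearly cancel against the hydrogen bond from the alcohol to amido N5 and the donation from N5 and the alkoxide into the unsaturated metal, leaving the end slightly downhill.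

OrbMol v2 imitates ωB97M-V/def2-TZVPD; a small network taught at this level on similar steps corrected its electronic energies. How do the energies come out? The zero is the first minimum, with gas-phase electronic energy. You face a 14.2 kcal/mol barrier. The barrier counts from one conformer and arrangement of the partners, and a lower one is not ruled out. The end lies 3.7 kcal/mol above the start, and that leaves 10.5 kcal/mol for the reverse step. Zero-point energy is missing from the electronic energies, and a hydrogen moves in this step.

What does the saddle point look like? C6-H3 is 1.22 Å at the transition state, and Ru3-H3 is 1.97 Å in the transition state. N5-H5 stands at 1.11 Å at the saddle, and at the transition state O2-H5 measures 1.45 Å. The hydride still bridges metal and carbon at the saddle point, nearer to carbon, while the proton is on the move. O2-C6 is 1.32 Å at the saddle, and Ru3-N5 reads 2.12 Å at the saddle. The angle Ru3-H3-C6 is 147° in the transition structure, and the angle N5-H5-O2 measures 169° at the transition state. Bond lengths at the start and the end are left out, as too few were checked. A stop on the way, at an ion pair in which only the hydride has moved, is not ruled out by this method, and it would mean a second saddle point. Just this one step of the cycle was computed.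

How did the forecast fare on energy? The guess of 8.0 kcal/mol for the barrier turned out 6.2 kcal/mol too low. The guess of -3.0 kcal/mol for end minus start came out 6.7 kcal/mol too low. And on geometry? The forecast of 1.60 Å for C6-H3 at the transition state proved 0.38 Å too long. The guess for Ru3-H3 in the transition state, 1.72 Å, turned out 0.25 Å too short.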